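Question: in the step `CS(=O)(=O)[N:9]=[S@@:6](C)[CH2:7][CH:5]=[CH2:1]>>CS(=O)(=O)[N:9]([CH2:1][CH:5]=[CH2:7])[S:6]C`, which bonds are made and broken, and what stands at the reacting atoms?

C1-N9 is the new bond on the product side, and C7-S6 is lost. The step drawn here, read from left to right, is a [2,3] rearrangement of an allyl sulfilimine to an N-allyl sulfenamide. On the left stands a neutral sulfur compound: S6 carries a methyl group and the three-carbon chain through C7, and a double bond joins it to N9. N9 bears a methanesulfonyl group. S6 is drawn as a stereocentre. The chain runs from the methylene C7 to C5, which carries one hydrogen, and ends in the methylene C1, with C1-C5 drawn double. On the right stands a sulfenamide with N9 as its centre: it has three neighbours, namely C1, S6 and the sulfur of the methanesulfonyl group. The bond between S6 and N9 is drawn single here. S6 has two neighbours, the methyl carbon and N9, and carries no stereo mark. C1 is now a methylene bound to N9 and C5. C1-C5 drops to a single bond, C5-C7 rises to a double bond, and C7 becomes the methylene end of the chain.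

The energies are electronic, in the gas phase; by reaction energy is meant the difference between the reactant and the product, each at its lowest located minimum; the geometries come from B3LYP-D3(BJ)/def2-SVP and stay the same at both levels. The reaction energy of this step is -23.5 kcal/mol at B3LYP-D3(BJ)/def2-SVP, -14.7 kcal/mol at B3LYP-D3(BJ)/def2-TZVP; the shift is +8.8 kcal/mol. For this class (70 counted steps), the shift has a median of +8.7 kcal/mol, eight of ten from +7.9 kcal/mol to +9.6 kcal/mol; this step, one of those counted, lies inside that span. As to a further step of the class, its reaction energy at B3LYP-D3(BJ)/def2-SVP plus 8.7 kcal/mol stands for the one at B3LYP-D3(BJ)/def2-TZVP, give or take 0.9 kcal/mol (how far that span reaches from its median); the margin is on the shift between the two levels alone, not on how accurate either level is. On this step: -23.5 kcal/mol plus 8.7 kcal/mol gives -14.8 kcal/mol, against -14.7 kcal/mol at B3LYP-D3(BJ)/def2-TZVP, 0.1 kcal/mol away, inside the margin; if the 8.7 kcal/mol is left out, the gap comes to 8.8 kcal/mol.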